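Notes on `CC(=O)[N-:3]/[N+:7](C)=[N:1]/C.C/[CH:8]=[CH:5]\C>>CC(=O)[N:3]1[N:7](C)[N:1](C)[C@@H:8](C)[C@H:5]1C`: on the left, an acetyl group sits on N3, one methyl group sits on N7 and another on N1, and C8 and C5 each carry one methyl group and one hydrogen. As drawn, from left to right, this step is a 1,3-dipolar cycloaddition of an azimine to an alkene.

The azimine is an open chain of three nitrogens, N3, N7 and N1, with N7 in the middle. N3 has the formal negative charge, N7 has the formal positive charge, and N7 is joined to N1 by a double bond. The alkene is a chain of four carbons with its double bond between C8 and C5, and its two methyl groups are drawn cis. The product is one neutral molecule, a saturated five-membered ring of three nitrogens and two carbons. Two bonds form: N1-C8 and N3-C5. No bond is gone on the product side: N1-N7 drops to a single bond and C8-C5 drops to a single bond. C5 now stands next to the nitrogen with the acetyl group, and C8 next to a nitrogen with a methyl group. C8 and C5 are drawn as stereocentres, with their methyl groups cis on the ring.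

By reaction energy is meant the difference between the separate, relaxed molecules of the two sides; all energies are electronic energies in the gas phase; both levels are run on one set of geometries, from B3LYP-D3(BJ)/def2-SVP. At B3LYP-D3(BJ)/def2-SVP this step's reaction energy is -48.6 kcal/mol; at B3LYP-D3(BJ)/def2-TZVP it is -38.7 kcal/mol: the reaction energy shifts by +9.9 kcal/mol. Over 232 counted steps of this class, the same change of level shifts the reaction energy by +10.0 kcal/mol in the median, by +8.5 kcal/mol to +11.5 kcal/mol in eight of ten; this step, one of those counted, lies inside that span. For a further step of this class, the class's rule gives its reaction energy at B3LYP-D3(BJ)/def2-TZVP as the one at B3LYP-D3(BJ)/def2-SVP plus 10.0 kcal/mol; the margin is 1.5 kcal/mol (how far the span above reaches from its median); the margin tells how well the one level can stand in for the other in this class, not how accurate either is. On this step: -48.6 kcal/mol plus 10.0 kcal/mol gives -38.6 kcal/mol, against -38.7 kcal/mol at B3LYP-D3(BJ)/def2-TZVP; 0.1 kcal/mol apart, inside the margin. On the same geometries the more reliable ωB97M-V/def2-TZVP gives this step a reaction energy of -50.5 kcal/mol.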